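The bonds to be made and broken are read from `CO[C:9](=[CH2:8])[CH2:2][O:5][S@@:3](C)=O>>CO[C:9]([CH2:8][S@:3](C)(=O)=[O:5])=[CH2:2]`: C8-S3 forms and C2-O5 breaks. The step drawn here, read from left to right, is a [2,3] rearrangement of an allyl sulfinate to an allyl sulfone. In the reactant, C2 is a methylene carbon lying between C9 and O5, and O5 is the single-bonded link to S3. S3 also bears a methyl group and a doubly bonded oxygen. C9 carries a methoxy group and is doubly bonded to C8, a terminal methylene carbon. In the product, S3 is a sulfone sulfur with O5 and the other oxygen doubly bonded to it, a methyl group on it and C8 as a carbon partner. O5-S3 rises to a double bond, C9-C2 rises to a double bond and C8-C9 drops to a single bond, and C2 is now the terminal methylene carbon. A solvent model enters by single points alone, on the geometries optimised in the gas phase; the barriers told here are electronic energies, all at B3LYP-D3(BJ)/def2-SVP; as its zero a barrier has the reactant at its lowest located minimum. From the gas phase to a conductor-like polarizable continuum model of toluene this step's barrier goes from 40.8 kcal/mol to 38.9 kcal/mol: the change of medium shifts the barrier by -1.9 kcal/mol. Taking the 96 counted steps of the class together, the median shift of the barrier is -1.7 kcal/mol; eight of ten lie between -2.4 kcal/mol and -1.4 kcal/mol; this step is one of the counted; it lies within that span. When a further step of the class is taken up, the estimate of the barrier in the conductor-like model of toluene is the value in the gas phase less 1.7 kcal/mol; the margin on that is 0.7 kcal/mol, the span's greatest distance from the median; the margin takes up the spread of the shift: how near a continuum model comes to a real solvent is another matter. Worked through for this step, 40.8 kcal/mol less 1.7 kcal/mol equals 39.1 kcal/mol, while the conductor-like model of toluene gives 38.9 kcal/mol; the two lie 0.2 kcal/mol apart, inside the margin; with nothing taken off the gap would be 1.9 kcal/mol.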